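`[H]/[N:2]=[N:4]\N[N:1](C)[C:7](=C)N>>C=[C:7](N)[N:4](/[NH+]=[N:1]/C)[NH-:2]`

Of the two bonds that the amino-substituted vinyl carbon exchanges, the old one to the methylated nitrogen and the new one to the inner nitrogen of the diazene end, which has come furthest in bond order at the transition state?

As drawn, the reactant is a chain of four nitrogens: a diazene end bearing hydrogen, an amine link, then a nitrogen holding a methyl group and an aminovinyl group. The aminovinyl group changes its place on the chain: C7-N4 forms and N1-C7 breaks. The product is drawn with a protonated nitrogen and an anionic terminal nitrogen.

Bond by bond, the Wiberg order (IAO basis, at B3LYP-D3(BJ)/def2-SVP) at the reactant end of the path, then at the transition state, then at the product end: C7-N4 0.00, 0.44, 0.97; N1-C7 1.05, 0.39, 0.00; N4-N2 1.87, 1.67, 1.29. As drawn, the bond from N1 to the nitrogen of the amine link also changes, rising from single to double.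

C7 is the vinyl carbon that also holds the amino group and the methylene end, and it keeps both throughout. In the calculation, at the transition state N1-C7, which breaks, has gone through 62% of its change in bond order, the most among the bonds that form or break, and C7-N4, which forms, through 45%, the least.

The IAO charges on the labelled atoms, at B3LYP-D3(BJ)/def2-SVP, in e, again at the reactant end of the path, the transition state and the product end: N1 -0.13, -0.37, -0.37; C7 0.21, 0.24, 0.20; N4 0.01, 0.14, 0.19; N2 -0.30, -0.36, -0.51.

N1 is the nitrogen with the methyl group, bonded to the amine link of the chain and, in the reactant, to the vinyl carbon. The computed charges show that among the labelled atoms N1 has become more negative by 0.24 e on the way to the transition state, more than any other.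

N4 is the inner nitrogen of the diazene end, drawn doubly bonded to the terminal nitrogen that holds hydrogen and singly bonded to the amine link. By the same analysis, the largest shift toward positive charge among the labelled atoms on the way to the transition state is N4's: 0.13 e.

By the transition state the larger part of the shift in charge on the labelled atoms has taken place.

Added up over the changing bonds that end at one atom, the Wiberg orders at the reactant end of the path, at the transition state and at the product end come to: N4 (C7-N4 and N4-N2): 1.87, 2.11, 2.26, at the transition state neither lowest nor highest by as much as 0.10.

For the migration of the aminovinyl group from one nitrogen of the chain to the other, the calculation gives a 71.3 kcal/mol barrier in electronic energy above the minimum at the reactant end of the path at ωB97M-V/def2-TZVP//B3LYP-D3(BJ)/def2-SVP in the gas phase.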